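What do the drawn structures say, taken alone? The reactant `[n:1]1[n:3][cH:6][cH:2][cH:8][cH:7]1` is a six-membered ring in which N1 and N3 are neighbours. C7 is bonded to N1 and C6 is bonded to N3, and each of these two carbons carries one hydrogen. C8 and C2 complete the ring between C7 and C6, again with one hydrogen each, and nothing else hangs on any ring atom. In the product `[N:1]1=[N:3][C@H:6]2[C@@H:7]1[CH:8]=[CH:2]2` the bond C7-C6 forms across the ring, so two four-membered rings share that bond. N1-N3 rises to a double bond, and so does C8-C2. At the saddle point the reacting atoms form a ring of four atoms.

How high is the climb to that saddle point, and how much does the answer depend on the level that is asked? A convention has to be fixed ahead of any number: unless something else is named, an energy here is an electronic energy at B3LYP-D3(BJ)/def2-SVP in the gas phase, and a barrier is counted from the minimum at the reactant end of the path. The saddle point and the minima on both sides were optimised there, and the other levels are single points on those structures.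

For the geometry's own level the calculation gives a barrier in electronic energy above the minimum at the reactant end of the path at B3LYP-D3(BJ)/def2-SVP in the gas phase that comes to 101.6 kcal/mol. Where does the product end of the path lie? The calculation gives a reaction energy in electronic energy between the minima at the two ends of the path at B3LYP-D3(BJ)/def2-SVP in the gas phase that comes to 72.6 kcal/mol.

What happens to the barrier once the dispersion correction is left out of the name, with the basis set kept? The calculation then gives a barrier in electronic energy above the minimum at the reactant end of the path at B3LYP/def2-SVP//B3LYP-D3(BJ)/def2-SVP in the gas phase that comes to 101.1 kcal/mol. As for the shift, set against B3LYP-D3(BJ)/def2-SVP, B3LYP/def2-SVP//B3LYP-D3(BJ)/def2-SVP moves the barrier, counted from the minimum at the reactant end of the path, by 0.5 kcal/mol, which counts as about the same, both in electronic energy in the gas phase. The product end comes with a reaction energy in electronic energy between the minima at the two ends of the path at B3LYP/def2-SVP//B3LYP-D3(BJ)/def2-SVP in the gas phase that comes to 71.9 kcal/mol.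

And with the remaining level, which differs in both parts of its name? Here the calculation gives a barrier in electronic energy above the minimum at the reactant end of the path at ωB97M-V/def2-TZVP//B3LYP-D3(BJ)/def2-SVP in the gas phase that comes to 95.6 kcal/mol. For the product end it gives a reaction energy in electronic energy between the minima at the two ends of the path at ωB97M-V/def2-TZVP//B3LYP-D3(BJ)/def2-SVP in the gas phase that comes to 63.9 kcal/mol. As for the barrier's shift, set against B3LYP-D3(BJ)/def2-SVP, ωB97M-V/def2-TZVP//B3LYP-D3(BJ)/def2-SVP lowers the barrier, counted from the minimum at the reactant end of the path, by 6.0 kcal/mol, both in electronic energy in the gas phase.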